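Each reacting atom in `C[C:3](=[O:9])[C:6](c1ccncc1)=[C:8]=[O:10].C[C:4]#[C:2]C>>C[c:3]1[o:9][c:4](C)[c:2](C)[c:8](=[O:10])[c:6]1-c1ccncc1` carries groups that can be read off as drawn: a methyl group and O9 on C3, a pyridine ring on C6, O10 on C8, and one methyl group each on C4 and C2. The step drawn here, read from left to right, is a [4+2] cycloaddition of an alpha-oxoketene with an alkyne to a 4H-pyran-4-one. The alpha-oxoketene, `C[C:3](=[O:9])[C:6](=[C:8]=[O:10])c1ccncc1`, has an acetyl group made up of a methyl group, C3 and O9. That group is joined through C3 to C6, which is doubly bonded to C8, and C8 is doubly bonded to O10 in the ketene unit. C6 also carries the pyridine ring, attached through the ring carbon opposite the ring nitrogen; no bond of that ring changes. The alkyne, `C[C:4]#[C:2]C`, is symmetric as drawn, with a triple bond between C4 and C2. Two bonds form between the molecules: O9-C4 joins the acetyl oxygen to one alkyne carbon, and C8-C2 joins the ketene carbon to the other. Within the alpha-oxoketene, O9-C3 drops to a single bond, C3-C6 rises to a double bond, and C6-C8 drops to a single bond. In the alkyne unit, C4-C2 drops to a double bond. The product, `C[c:4]1[o:9][c:3](C)[c:6](-c2ccncc2)[c:8](=[O:10])[c:2]1C`, contains one new six-membered ring, made of O9, C3, C6, C8, C2 and C4. O9 is the ring oxygen between C3 and C4; C3, C4 and C2 each bear a methyl group; C6 bears the pyridine ring; and C8 is the ring carbonyl carbon, with O10 outside the ring. Geometries from B3LYP-D3(BJ)/def2-SVP; on them electronic energies in the gas phase, barriers from the separated molecules. The barrier of this step: 15.1 kcal/mol at B3LYP-D3(BJ)/def2-SVP; 18.5 kcal/mol at B3LYP-D3(BJ)/def2-TZVP; the move, +3.4 kcal/mol. The 47 steps of its class computed alike show +3.4 kcal/mol in the median for that change, eight of ten between +2.9 kcal/mol and +4.1 kcal/mol: this step lies inside that span. What to allow for on a next step of this class computed alike: 0.7 kcal/mol around the barrier at B3LYP-D3(BJ)/def2-SVP with the class's median added, as in eight of ten or more of these steps. Tried on this step: 18.5 kcal/mol expected, 18.5 kcal/mol found at B3LYP-D3(BJ)/def2-TZVP: off by 0.0 kcal/mol, inside the allowance.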